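How far apart do the two calculations put the barrier of `COc1cccc([C:1]2=[CH:8][C@@H:2](C)[N:7]=[N:4][CH2:9]2)c1>>COc1cccc([C:1](/[CH:8]=[CH:2]/C)=[CH2:9])c1.[N:7]#[N:4]`, and what do I allow for on a next step of its class?

The bonds to break are C2-N7 and C9-N4, and no bond forms between atoms that are unbonded in the reactant. As drawn, from left to right, this step is a retro-Diels-Alder loss of dinitrogen from a 3,6-dihydropyridazine to a diene. Look at the reactant `COc1cccc([C:1]2=[CH:8][C@@H:2](C)[N:7]=[N:4][CH2:9]2)c1` as a ring. It is a six-membered ring of C1, C8, C2, N7, N4 and C9, and it holds two double bonds, C8-C1 and N4-N7. C1 carries the aryl group, a phenyl ring with a methoxy group meta to the point of attachment. C8 bears one hydrogen. C2 bears a methyl group and one hydrogen, and it is the one stereocentre of the molecule. C9 is a methylene carbon bonded to C1 and N4. C2 and C9 are the two carbons attached to the ends of the C8-C1 double bond, and each also holds one nitrogen: N7 on C2, N4 on C9. Neither nitrogen carries a hydrogen or a substituent.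

When C2-N7 and C9-N4 are lost, the two nitrogens leave as one molecule, `[N:7]#[N:4]`, and N4-N7 rises to a triple bond. In the remaining carbon chain, C8-C1 drops to a single bond, while C2-C8 rises to a double bond and C1-C9 rises to a double bond. No hydrogen moves between atoms: C8 and C2 hold one each and C9 holds two on both sides of the arrow. The open-chain diene `[CH2:9]=[C:1](/[CH:8]=[CH:2]/C)c1cccc(OC)c1` has a terminal methylene at C9, the aryl group on C1, and the methyl group on C2 trans to C1 across the new double bond, with no stereocentre remaining.

Both barriers are electronic energies in the gas phase, counted from the reactant at its lowest located minimum, on geometries from B3LYP-D3(BJ)/def2-SVP. The barrier of this step: 9.2 kcal/mol at B3LYP/def2-SVP; 9.2 kcal/mol at B3LYP-D3(BJ)/def2-SVP; the move, 0.0 kcal/mol. In its class, 326 steps computed alike, the same change comes to -0.2 kcal/mol in the median and to between -0.8 kcal/mol and +0.4 kcal/mol in eight of ten: this step lies inside that span. The class's median move, -0.2 kcal/mol, is small: what counts on a next step of this class computed alike is the allowance: the barrier at B3LYP/def2-SVP with the median added came within 0.6 kcal/mol of the barrier at B3LYP-D3(BJ)/def2-SVP in eight of ten or more of these steps. For this step the sum is 9.0 kcal/mol and the barrier at B3LYP-D3(BJ)/def2-SVP 9.2 kcal/mol: 0.2 kcal/mol apart, within the allowance.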